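`CCC[C:5]1=[CH:3][C@@H:1](C)[O:7][C:6](=O)[CH2:4]1`

The two bonds that have to break are C4-C6 and C1-O7, in this reaction: `CCC[C:5]1=[CH:3][C@@H:1](C)[O:7][C:6](=O)[CH2:4]1>>CCC[C:5](/[CH:3]=[CH:1]/C)=[CH2:4].O=[C:6]=[O:7]`. The step drawn here, read from left to right, is a retro-hetero-Diels-Alder loss of carbon dioxide from a 3,6-dihydro-2-pyranone to a diene.

The reactant is a six-membered ring of five carbons and one oxygen, running C5, C3, C1, O7, C6, C4 and back to C5. It is a cyclic ester: C6 is the carbonyl carbon, bearing its oxygen outside the ring and joined to the ring oxygen O7. C4 is a methylene group lying between the carbonyl carbon C6 and the alkene carbon C5. C5 carries a propyl chain and is double-bonded to C3, which carries one hydrogen. C1 carries a methyl group and one hydrogen, holds the ester oxygen O7, and is the only stereocentre in the molecule.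

C4-C6 breaks, and that parts the methylene group from the carbonyl carbon. C1-O7 breaks, and that parts the ring oxygen from the carbon with the methyl group. No new bond joins two atoms that were apart in the reactant. The other changes are changes of order. C4-C5 rises to a double bond. C3-C1 rises to a double bond. C5-C3 drops to a single bond. O7-C6 rises to a double bond. All six ring atoms carry at least one changed bond, while the propyl chain and the methyl group carry none, and no hydrogen changes its atom.

The ring is gone, and two molecules stand in its place. One is carbon dioxide, built from C6, O7 and the carbonyl oxygen. The other is a diene with a terminal methylene at C4 and a trans double bond between C3 and C1, and C1 is no longer a stereocentre.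

Both barriers count from the reactant at its lowest located minimum, at B3LYP-D3(BJ)/def2-SVP, with geometries and harmonic frequencies of that level, as an ideal gas at 298.15 K and 1 atm; in this class one molecule passes through the saddle point. A Gibbs free energy of activation adds to the electronic barrier the changes in zero-point energy, thermal enthalpy and, times minus the temperature, entropy. A correction of -2.4 kcal/mol leads from 33.2 kcal/mol in electronic energy to 30.8 kcal/mol in free energy. The entropy term alone comes to -0.2 kcal/mol: a single molecule keeps its translation and nearly all its rotation on the way to the saddle point. 491 reactions of the class are counted: their median correction is -2.2 kcal/mol, and four of five run from -2.9 kcal/mol to -1.4 kcal/mol; here it lies inside that range. Among these reactions a correction of -2.2 kcal/mol brought the electronic barrier to the one in free energy, within a margin of 0.8 kcal/mol, in at least four cases in five. Here: 31.0 kcal/mol with the median correction, 30.8 kcal/mol by the calculation: 0.2 kcal/mol apart, inside the margin.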